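In `COC[C:5](COC)=[C:1]=O.[CH:4]#[CH:7]>>COC[C:5]1(COC)[C:1](=O)[CH:4]=[CH:7]1` the bonds to be made are C5-C7 and C1-C4, and the bonds to be cut back are C5-C1 and C4-C7. As drawn, from left to right, this step is a [2+2] cycloaddition of a ketene with an alkyne to a cyclobutenone. The ketene `COC[C:5](=[C:1]=O)COC` has two double bonds in a row: C5 is double-bonded to C1, and C1 is double-bonded to its oxygen. C1 carries nothing else. C5 carries two identical methoxymethyl groups, each a methylene carbon joined to C5, then an ether oxygen, then a methyl group. Neither C5 nor C1 bears a hydrogen. The partner `[CH:4]#[CH:7]` is acetylene: C4 and C7 are joined by a triple bond, and each bears one hydrogen and nothing else. Neither molecule carries a formal charge, and neither does the product. C5-C7 forms between the substituted ketene carbon and one alkyne carbon. C1-C4 forms between the carbonyl carbon and the other alkyne carbon. C5-C1 drops to a single bond, and C4-C7 drops to a double bond. No bond breaks outright, and every atom of both molecules ends up in one product. The product `COC[C:5]1(COC)[CH:7]=[CH:4][C:1]1=O` has a new four-membered carbon ring. In it, C1 is a ring ketone carbon bearing the oxygen, C4 and C7 are the two carbons of the ring double bond, each with its hydrogen, and C5 is a ring carbon bearing both methoxymethyl groups. Geometries from B3LYP-D3(BJ)/def2-SVP; on them electronic energies in the gas phase, barriers from the separated molecules. The barrier of this step: 33.7 kcal/mol at B3LYP/def2-SVP; 27.9 kcal/mol at B3LYP-D3(BJ)/def2-SVP; the move, -5.8 kcal/mol. Of its class 70 steps are computed alike: for them that move has a median of -6.3 kcal/mol, and eight of ten lie between -8.0 kcal/mol and -4.7 kcal/mol: this step lies inside that span. Add the class's median to a barrier at B3LYP/def2-SVP: in eight of ten or more of these steps the sum lay within 1.7 kcal/mol of the barrier at B3LYP-D3(BJ)/def2-SVP; on a next step of the class allow for as much. This step's own sum, 27.4 kcal/mol, misses its barrier at B3LYP-D3(BJ)/def2-SVP by 0.5 kcal/mol: within the allowance; without the median added the miss is 5.8 kcal/mol; this step is one of the 70 steps counted.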